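`Br[c:3]1[cH:5][cH:9]o[cH:7]1.CC(=O)[C:4](C)=[CH2:2]`

Two bonds have to be made, C9-C4 and C7-C2, and no bond is broken outright. Around them the bonding shifts: C9-C5 and C3-C7 drop to single bonds in the furan ring, C4-C2 drops to a single bond in the alkene, and C5-C3 rises to a double bond. The reaction is a cycloaddition, shown here for the acetyl member: `Br[c:3]1[cH:5][cH:9]o[cH:7]1.CC(=O)[C:4](C)=[CH2:2]>>CC(=O)[C@:4]1(C)[C@@H:9]2O[C@@H:7]([C:3](Br)=[CH:5]2)[CH2:2]1`. The reacting atoms form a ring of six atoms, C9, C4, C2, C7, C3 and C5. The furan `Br[c:3]1[cH:5][cH:9]o[cH:7]1` is common to all five members. Its ring has five atoms, with C7 and C9 as the two carbons bonded to oxygen, and the bromine sits on C3. In the product that oxygen bridges C7 and C9, and the bromine stands on one end of the new double bond.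

The alkene is where the members part. Its C2 end is a methylene carbon in every member, and C4 bears a methyl group and the group that varies. That group therefore stands directly on a reacting atom, on the alkene carbon that is to bond to C9. Three members attach carbon to C4. The acetyl group of `C=C(C)C(C)=O` and the formyl group of `C=C(C)C=O` each place a carbonyl carbon there, and the cyano group of `C=C(C)C#N` places a carbon triply bonded to nitrogen. The methylsulfonyl member `C=C(C)S(C)(=O)=O` attaches sulfur, which also carries two oxygens and a methyl group. The nitro member `C=C(C)[N+](=O)[O-]` attaches a nitrogen with a formal positive charge. The transition states of the acetyl and formyl members carry the label s-cis. Three questions remain open for these five members: how high is each barrier, which other quantity changes along with it, and how far have the two new bonds come at the transition state?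

Consider the height of the climb. Barriers are counted from the separated molecules; unless something else is named they are given in electronic energy, in the gas phase, at ωB97M-V/def2-TZVP//B3LYP-D3(BJ)/def2-SVP. The members are compared by their exo transition states, and the endo ones are left out. In the calculation, in rising order of the barrier in electronic energy above the separated molecules at ωB97M-V/def2-TZVP//B3LYP-D3(BJ)/def2-SVP in the gas phase: the methylsulfonyl member, 17.2 kcal/mol, and the nitro member, 17.8 kcal/mol, about the same; the acetyl member, 20.0 kcal/mol, and the cyano member, 20.2 kcal/mol, and the formyl member, 20.6 kcal/mol, about the same. Across the series the calculation reports a range of 3.4 kcal/mol between the lowest and the highest value of the barrier in electronic energy above the separated molecules at ωB97M-V/def2-TZVP//B3LYP-D3(BJ)/def2-SVP in the gas phase in the series. Beside it stands a range of 3.5 kcal/mol between the lowest and the highest value of the barrier in electronic energy above the separated molecules at B3LYP-D3(BJ)/def2-SVP in the gas phase in the series.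

Which other quantity changes from member to member along with the barrier? The reaction energy is one to inspect, taken one quantity at a time. As computed, in rising order of the reaction energy in electronic energy between the separate, relaxed molecules of the two sides at ωB97M-V/def2-TZVP//B3LYP-D3(BJ)/def2-SVP in the gas phase: the methylsulfonyl member, -18.8 kcal/mol; the nitro member, -17.7 kcal/mol; the cyano member, -14.8 kcal/mol; the acetyl member, -13.4 kcal/mol, and the formyl member, -13.1 kcal/mol, about the same. Does the reaction energy go along with the barrier here? Among the five members, in every pair that differs in both, the lower barrier in electronic energy above the separated molecules at ωB97M-V/def2-TZVP//B3LYP-D3(BJ)/def2-SVP in the gas phase goes with the lower reaction energy between the separate, relaxed molecules of the two sides. The next quantity is a length, the C7-C2 distance at the transition state.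

The optimised structures have C7-C2 at 1.90 Å at the transition state of the acetyl member, C7-C2 at 1.91 Å at the transition state of the cyano member and C7-C2 at 1.92 Å at the transition state of the nitro member. For the remaining pair they have C7-C2 at 1.88 Å at the transition state of the formyl member and C7-C2 at 1.96 Å at the transition state of the methylsulfonyl member. Does this distance go along with the barrier here? Among the five members, in every pair that differs in both, the lower barrier in electronic energy above the separated molecules at ωB97M-V/def2-TZVP//B3LYP-D3(BJ)/def2-SVP in the gas phase goes with the longer C7-C2 distance at the transition state; in two further pairs the barrier differs though that distance does not. The two new bonds, C9-C4 and C7-C2, come next.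

The bond orders are of Wiberg's kind, in the IAO basis, at B3LYP-D3(BJ)/def2-SVP. Where does the saddle point lie on the way from reactants to product? In the calculation, the transition state is central in all five members. Which of the two new bonds has come further? The formyl member offers one case: C9-C4 stands at 23% of its change in bond order at the transition state of the formyl member, and C7-C2 stands at 59% of its change in bond order. The methylsulfonyl member offers another: C9-C4 stands at 35% of its change in bond order at the transition state of the methylsulfonyl member, and C7-C2 stands at 55% of its change in bond order. Among the remaining members, at the transition state of the acetyl member, C9-C4 is less advanced than C7-C2, and C7-C2 is further along than C9-C4 at the transition state of the cyano member. The nitro group gives the final case: at the transition state of the nitro member, C7-C2 is further along than C9-C4. How evenly do the bonds change across the five? The calculation assigns a synchronicity of 0.63 at the transition state of the acetyl member, a synchronicity of 0.69 at the transition state of the cyano member and a synchronicity of 0.66 at the transition state of the nitro member. The pair left over has a synchronicity of 0.57 at the transition state of the formyl member and a synchronicity of 0.78 at the transition state of the methylsulfonyl member.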